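`[CH:7]#[N+:1][CH2-:4].O=[N+]([O-])c1ccc([C:9]#[CH:2])cc1>>O=[N+]([O-])c1ccc([C:9]2=[CH:2][CH:7]=[N:1][CH2:4]2)cc1`

`[CH:7]#[N+:1][CH2-:4].CC(C)(C)[C:9]#[CH:2]>>CC(C)(C)[C:9]1=[CH:2][CH:7]=[N:1][CH2:4]1`

The two reactions shown share their class: either one, taken from left to right as drawn, is a 1,3-dipolar cycloaddition of a nitrile ylide to an alkyne.

One group separates the two reactions: the 4-nitrophenyl member carries a 4-nitrophenyl group on C9 where the tert-butyl member carries a tert-butyl group. On the left-hand side of each stand two molecules. One is the nitrile ylide: C7 bears one hydrogen and a triple bond to N1, N1 bears the positive formal charge, and its neighbour C4, a methylene carbon, bears the negative one. The other is a terminal alkyne, with the triple bond C2-C9 and a hydrogen on C2. On the right-hand side of each stands one molecule, a five-membered ring of C9, C2, C7, N1 and C4. Two bonds are new there, C7-C2 and C4-C9. No bond is gone outright as drawn, but C2-C9 is now a double bond, and the carbon-nitrogen triple bond of the ylide is a double bond as well. The formal charges on N1 and C4 are gone. The changed group stands directly on C9, an atom whose bonds change: on the left-hand side on the alkyne carbon, on the right-hand side on the ring carbon double-bonded to C2 and bonded to C4. Within the 4-nitrophenyl group, the nitro group sits para to the bond that joins the benzene ring to C9.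

Structures are not part of the comparison: reactants and products are those optimised at B3LYP-D3(BJ)/def2-SVP for both levels; one definition serves both members: right-hand side less left-hand side, taken between the separate, relaxed molecules of the two sides; only the level changes; the reaction energies stay electronic and in the gas phase; two reaction energies within 1.0 kcal/mol of each other are too close to call; otherwise the more negative one is named as the lower.

The 4-nitrophenyl member's reaction energy at B3LYP-D3(BJ)/def2-SVP amounts to -93.8 kcal/mol, the tert-butyl member's to -92.1 kcal/mol; the 4-nitrophenyl member's reaction energy is the lower of the two, by 1.7 kcal/mol.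

At B3LYP-D3(BJ)/def2-TZVP, -88.4 kcal/mol is computed as the reaction energy of the 4-nitrophenyl member, -86.4 kcal/mol as that of the tert-butyl member; the difference comes to 2.0 kcal/mol, and the lower value belongs to the 4-nitrophenyl member.

The difference, the tert-butyl member's reaction energy less the 4-nitrophenyl member's, is what a formal exchange would cost or give: the tert-butyl member's reaction forwards together with the 4-nitrophenyl member's backwards.

On going from B3LYP-D3(BJ)/def2-SVP to B3LYP-D3(BJ)/def2-TZVP the reaction energy of the 4-nitrophenyl member shifts by +5.4 kcal/mol, the one of the tert-butyl member by +5.7 kcal/mol: the difference goes from +1.7 kcal/mol to +2.0 kcal/mol, a change of 0.3 kcal/mol.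

Within the class (330 counted pairs from 305 reactions), the median sizes are 5.7 kcal/mol for the shift of a reaction energy and 0.3 kcal/mol for the change of a difference; in eight pairs out of ten the change stays at 0.6 kcal/mol or less; a lower member is named at B3LYP-D3(BJ)/def2-SVP in 193 pairs; at B3LYP-D3(BJ)/def2-TZVP that member stays lower in 174, gives way in none, and the call is too close in 19; this pair was itself counted for the class.

If a pair is a new one of this class, carry the difference at B3LYP-D3(BJ)/def2-SVP over unchanged; eight times out of ten the difference at B3LYP-D3(BJ)/def2-TZVP lies within 0.6 kcal/mol of that; the lower member stays the lower in 174 of 193 pairs that can be ranked; one reaction energy alone shifts by 5.7 kcal/mol in the median, at least double the 0.3 kcal/mol of a difference; the accuracy of either level is not what these counts test.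

In this pair the difference changes by 0.3 kcal/mol, within the rule's 0.6 kcal/mol; the 4-nitrophenyl member stays the lower member, at B3LYP-D3(BJ)/def2-SVP and at B3LYP-D3(BJ)/def2-TZVP.

How often such an estimate holds was counted on some computed cases of the class; for further cases it may hold less often.

On the same geometries the more reliable ωB97M-V/def2-TZVP gives reaction energies of -96.1 kcal/mol for the 4-nitrophenyl member and -94.8 kcal/mol for the tert-butyl member.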